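`[H]/N=[CH:9]\[N+:4](=[CH2:2])[CH-:7]C`

Question: from the structures alone, how high is the barrier for the shift of C9 from N4 to C7 in `[H]/N=[CH:9]\[N+:4](=[CH2:2])[CH-:7]C`, and what does the transition state look like?

On seeing the structures, the forecaster thought of a shift of a group between two neighbouring atoms inside a charge-separated molecule. As drawn, N4 carries a formal positive charge and a double bond to the methylene carbon C2. The neighbouring C7 carries the formal negative charge and a methyl group. C9 is an imine carbon attached to N4. In the step C9-N4 breaks and C7-C9 forms, and the product `[H]/N=[CH:9]\[CH:7](C)[N:4]=[CH2:2]` is drawn without formal charges.

The forecaster reasoned that an unsaturated migrating carbon could bridge both ends of the shift through its pi system. It reasoned that C7 would attack the imine carbon while the bond to N4 lengthened. A saturated carbon was thought to have a harder time of the same move. The forecaster also argued that the negative charge would have to gather on C7 before that atom could reach C9, and it expected this to cost something. From these two considerations it expected a barrier of middling height.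

For the geometry, the forecaster pictured C9 roughly over the midpoint of the edge between N4 and C7. The breaking bond should then be stretched beyond its usual length, and the forming bond should still be long. The forecaster thought the loss of charge separation would keep the transition state from lying late. It judged that the bridged arrangement would show progress in both bonds, so it concluded that the position would be central.

Now to the computed path. As a first result, the path has a single stage, and the saddle point has a single imaginary frequency of 542i cm-1. Within that mode, C7-C9 makes up 69% of the stretching of the two forming and breaking bonds in the imaginary mode, and C9-N4 makes up 31% of the stretching of the two forming and breaking bonds in the imaginary mode.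

The new bond is the one to look at next. The optimised saddle point has C7-C9 measuring 1.86 Å at the transition state, to be set beside C7-C9 measuring 1.52 Å at the product end of the path. The blind forecast of 2.05 Å for C7-C9 at the transition state came out 0.19 Å too long.

The bond being given up starts as C9-N4 measuring 1.46 Å at the reactant end of the path, and the calculation finds C9-N4 measuring 1.55 Å at the transition state. On this second distance, the forecast of 1.70 Å for C9-N4 came out 0.15 Å too long, which counts as a hit.

How high is the climb? For the energies, the level is ωB97M-V/def2-TZVP//B3LYP-D3(BJ)/def2-SVP in the gas phase and the energies are given in electronic energy, unless something else is named; a barrier is counted from the minimum at the reactant end of the path. Reaching the three-membered arrangement of C7, C9 and N4 takes a 25.9 kcal/mol barrier in electronic energy above the minimum at the reactant end of the path at ωB97M-V/def2-TZVP//B3LYP-D3(BJ)/def2-SVP in the gas phase. The blind forecast of 22.0 kcal/mol for the barrier in electronic energy above the minimum at the reactant end of the path at ωB97M-V/def2-TZVP//B3LYP-D3(BJ)/def2-SVP in the gas phase came out 3.9 kcal/mol too low. The step as a whole comes with a -42.3 kcal/mol reaction energy in electronic energy between the minima at the two ends of the path at ωB97M-V/def2-TZVP//B3LYP-D3(BJ)/def2-SVP in the gas phase.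

How far have the bonds come at the saddle point? A convention is needed here: by bond order is meant the Wiberg bond order in the IAO basis, by charge the IAO charge, at B3LYP-D3(BJ)/def2-SVP. The analysis shows C7-C9 with a bond order of 0.46 at the transition state and C9-N4 with a bond order of 0.73. Expressed as progress, C7-C9 has made 47% of its change in bond order, while C9-N4 has made 24% of its change in bond order. For the pair, the two forming and breaking bonds have made 35% of their change in bond order on average. Regarding where the saddle point lies on the path, the blind forecast that the transition state would be central does not hold: the transition state is early.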